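`[CoH:1]<-1(<-[CH2:3]=[CH:2]1Oc1cc(cnc1)N1CCCNCC1)(<-[C-]#[O+])(<-[C-]#[O+])<-[P:4](C)(c1ccccc1)C`

Start with what stays the same on both sides of the step: the pyridine ring, the diazepane ring attached to it, and the ether oxygen that ties the pyridine ring to C2 all ride through untouched. Here is the step, with that whole group hanging from C2: `[CoH:1]<-1(<-[CH2:3]=[CH:2]1Oc1cc(cnc1)N1CCCNCC1)(<-[C-]#[O+])(<-[C-]#[O+])<-[P:4](C)(c1ccccc1)C>>[Co:1](<-[C-]#[O+])(<-[C-]#[O+])(<-[P:4](C)(C)c1ccccc1)[CH2:3][CH2:2]Oc1cncc(c1)N1CCCNCC1`

As drawn, the step is an insertion of an alkene into a cobalt-hydrogen bond that gives the linear alkyl.

On the left, C2 and C3 share a double bond and H1 sits on Co1. On the right, C3 keeps Co1, and C2 carries the former H1 along with the ether oxygen. What sits on the metal? In the starting complex Co1 holds dimethylphenylphosphine and two carbon monoxide ligands.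

The source of the energies and geometries is the neural network potential OrbMol v2; OrbMol v2 aims to copy ωB97M-V/def2-TZVPD, and a small network trained at that level on similar steps corrected energies and geometries alike.

How do you read the left-hand drawing? Arrows mark ligand atoms that lend electrons to the metal, and arrows from neighbouring carbons stand together for one side-on hold. Which atoms move? C2-H1 forms, and Co1-H1 and Co1-C2 pass into an agostic contact.

Now for what the drawing leaves open. Does the right-hand drawing tell the whole story? At the end H1 and C2 are held by Co1 in an agostic contact that is not drawn. How does the alkene lie? The alkene starts turned across the bond from Co1 to H1 and has not fully lined up at the transition state. Where does P4 stand? On Co1, P4 starts opposite H1, and at the end it stands beside H1. How many ligand arrangements enter the account? One arrangement of the ligands was computed. Which spin state applies? All three points were treated as singlets. And what about the amine in the diazepane ring, or the pyridine nitrogen? No other reactive group of the molecule was tried.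

Now walk along the path and follow H1 first. How far has it travelled at the transition state? C2-H1 passes from 1.61 Å in the transition state to 1.17 Å in the product form. What happens to its tie to the metal? In the reactant form Co1-H1 is 1.46 Å, at the transition state 1.50 Å, in the product form 1.77 Å. And the metal's hold on the alkene carbons? Co1-C2 is 2.09 Å in the reactant form, 2.12 Å in the transition structure and 2.23 Å in the product form, and at the transition state Co1-C3 is 2.03 Å, in the product form 1.95 Å. What about the link between those carbons? C2-C3 reads 1.41 Å at the saddle point, against 1.39 Å in the reactant form and 1.49 Å in the product form. What angles frame the moving hydrogen? At the transition state the angle C3-Co1-H1 comes to 85°, and the angle Co1-H1-C2 is 86° at the saddle point. And the phosphine on the metal? Co1-P4 is 2.24 Å in the reactant form, 2.19 Å in the transition structure and 2.21 Å in the product form.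

Now count the cost of the step.

Barriers count from the starting form, as gas-phase electronic energy.

The path takes a climb of 7.9 kcal/mol to the saddle point.

The path was followed from one starting conformer.

How do the two ends compare? The end minus the start comes to 0.8 kcal/mol, and the two count as level. Keep one last point in view as you read these energies: the electronic energies include no zero-point energy, while a hydrogen moves in this step.

The drawing fixed which carbon ends on cobalt, and the calculation did not choose it.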